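Which groups sit on or next to the reacting atoms? In `N#C[C:6]#[C:2]C#N` the two carbons C6 and C2 share a triple bond, and each carries one cyano group and no hydrogen. In `F[C:9]([CH:8]=[CH2:1])=[CH2:4]` the reacting ends C1 and C4 are methylene carbons, each with two hydrogens; a fluorine sits on C9, the carbon next to C4, and C8, next to C1, carries one hydrogen. The other side of the arrow is `N#C[C:6]1=[C:2](C#N)[CH2:4][C:9](F)=[CH:8][CH2:1]1`.

The step drawn here, read from left to right, is a Diels-Alder reaction with an alkyne as the dienophile.

What is the molecule on the right? It is a single ring of six carbons, running C1, C8, C9, C4, C2, C6, with two double bonds, C8-C9 and C6-C2, and the two methylene carbons C1 and C4 between them.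

Which bonds are new? C1-C6 forms and C4-C2 forms, two new carbon-carbon single bonds that join the ends of the four-carbon chain to the two alkyne carbons.

Which bonds are gone? No pair of atoms comes apart as drawn. C1-C8 drops to a single bond, and C9-C4 drops to a single bond. C8-C9, single on the left, rises to a double bond. C6-C2, triple on the left, stands as a double bond on the right.

Electronic energies in the gas phase are used throughout; both levels are run on one set of geometries, from B3LYP-D3(BJ)/def2-SVP; each reaction energy is taken between the separate, relaxed molecules of the two sides.

From B3LYP-D3(BJ)/def2-SVP to B3LYP-D3(BJ)/def2-TZVP this step's reaction energy goes from -65.9 kcal/mol to -60.6 kcal/mol; the shift is +5.3 kcal/mol.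

Among the 121 steps counted for this class, the shift has its median at +5.7 kcal/mol; +4.9 kcal/mol to +8.3 kcal/mol holds eight of ten; this step, one of those counted, lies inside that span.

For a further step in this class, its reaction energy at B3LYP-D3(BJ)/def2-SVP plus 5.7 kcal/mol stands for the one at B3LYP-D3(BJ)/def2-TZVP; the margin is 2.6 kcal/mol, as far as that span reaches from the median; such a margin covers the move from one level to the other and says nothing of the error left at the second.

This step by the rule: -65.9 kcal/mol plus 5.7 kcal/mol comes to -60.2 kcal/mol, where B3LYP-D3(BJ)/def2-TZVP gives -60.6 kcal/mol, 0.4 kcal/mol away, inside the margin.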